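Which bonds change in the step `FC(F)C/[C:6](=[O+:8]/[O-:9])[CH2:1]C(F)F>>FC(F)C/[C:6]([O:8][OH:9])=[CH:1]/C(F)F`, and which groups sit at its reacting atoms? The reactant, `[O-:9][O+:8]=[C:6](CC(F)F)[CH2:1]C(F)F`, has C6 bonded to O8, to C1 and to a methylene group that carries a difluoromethyl group. C1 is a methylene carbon too: it bears H1, a second hydrogen and a difluoromethyl group of its own. The two alkyl groups on C6 are the same as drawn. O8 carries a positive formal charge and O9, the end oxygen, a negative one. As drawn, from left to right, this step is a 1,4-shift of a hydrogen from the syn alkyl group of a carbonyl oxide to its end oxygen. H1 passes from C1 to O9: the C1-H1 bond breaks and the H1-O9 bond forms. C1-C6, a single bond in the reactant, rises to a double bond. C6-O8, drawn double in the reactant, drops to a single bond. The product, `OO/C(=C\C(F)F)CC(F)F`, is an alkenyl hydroperoxide with no formal charges. The structures are the gas-phase ones throughout, and a solvent model is laid on them in single-point calculations; the barriers told here are electronic energies, all at B3LYP-D3(BJ)/def2-SVP; a barrier is counted from the reactant at its lowest located minimum. In the gas phase this step's barrier is 18.2 kcal/mol; in a conductor-like polarizable continuum model of toluene it is 18.9 kcal/mol: a change of +0.7 kcal/mol. With 62 steps of this class counted, the median of the shifts is +1.0 kcal/mol, and +0.5 kcal/mol to +1.6 kcal/mol is the span of eight in ten; this step is one of the counted; it lies within that span. For a further step that belongs to this class, to get the barrier in the conductor-like model of toluene, add 1.0 kcal/mol to the one in the gas phase; the margin that goes with the estimate is 0.6 kcal/mol, the farthest that the span runs from its median; the margin is as wide as the shift scatters in the class and says nothing of a model's accuracy; with 0.6 kcal/mol of margin on 1.0 kcal/mol, eight cases of ten share the sign of the shift, while its size runs from +0.5 kcal/mol to +1.6 kcal/mol. With this step's own numbers the rule reads 18.2 kcal/mol plus 1.0 kcal/mol, or 19.2 kcal/mol; the barrier computed in the conductor-like model of toluene is 18.9 kcal/mol; the gap, 0.3 kcal/mol, lies inside the margin; without the 1.0 kcal/mol of the rule the gap is 0.7 kcal/mol.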